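Student: If I swap the chlorine on the triene for a fluorine, what happens to the ring closure?

Tutor: Start with what is swapped. The chloro member is `[CH2:5]=[CH:9]/[CH:7]=[CH:4]\[CH:2]=[CH:8]/Cl` and the fluoro member is `[CH2:5]=[CH:9]/[CH:7]=[CH:4]\[CH:2]=[CH:8]/F`; the halogen on C8 is the one thing that differs. Written out with labels, the chloro reaction is `Cl/[CH:8]=[CH:2]\[CH:4]=[CH:7]/[CH:9]=[CH2:5]>>Cl[C@@H:8]1[CH2:5][CH:9]=[CH:7][CH:4]=[CH:2]1`. C8 is one end of the chain of six carbons and C5 is the other end. The bond C5-C8 forms and a ring closes, so the halogen sits directly on an atom that gains a bond. In the product, `Cl[C@H:8]1[CH:2]=[CH:4][CH:7]=[CH:9][CH2:5]1` or `F[C@H:8]1[CH:2]=[CH:4][CH:7]=[CH:9][CH2:5]1`, the carbon that bears the halogen is joined to the methylene carbon C5.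

What is open, then? How high is each barrier? How long is the new bond at each saddle point, and how far has it come? Where does each step end?

Before any energy, the convention: barriers are counted from the reactant at its lowest located minimum; unless something else is named they are given in electronic energy, in the gas phase, at ωB97M-V/def2-TZVP//B3LYP-D3(BJ)/def2-SVP. On the height of the climb, from the chloro member to the fluoro member the barrier in electronic energy above the reactant at its lowest located minimum at ωB97M-V/def2-TZVP//B3LYP-D3(BJ)/def2-SVP in the gas phase goes down by 3.7 kcal/mol, from 36.7 kcal/mol to 33.0 kcal/mol.

Now to the two transition states. The halogen stands on C8. The bond to ask about is C5-C8, the only one that forms. In the optimised structures, C5-C8 at the transition state of the fluoro member, 2.26 Å, is shorter than that bond at the transition state of the chloro member, 2.31 Å.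

A length tells where the atoms are; a bond order tells how much bonding there is between them. Here bond orders are Wiberg bond orders in the IAO basis, at B3LYP-D3(BJ)/def2-SVP. By that count, the share of its change in bond order that C5-C8 has made at the transition state of the chloro member, 38%, and that at the transition state of the fluoro member, 39%, are about the same. As for the place of the saddle point along the path, the transition state is early in both members.

Next, where does each step end? Both products are cyclohexadienes that carry the halogen on C8, and the calculation finds that the reaction energy in electronic energy between the separate, relaxed molecules of the two sides at ωB97M-V/def2-TZVP//B3LYP-D3(BJ)/def2-SVP in the gas phase for the chloro member, -20.5 kcal/mol, and that for the fluoro member, -20.6 kcal/mol, are about the same.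

One more look, at the level at which the geometries themselves were obtained: the barrier in electronic energy above the reactant at its lowest located minimum at B3LYP-D3(BJ)/def2-SVP in the gas phase for the fluoro member, 31.3 kcal/mol, is lower than that for the chloro member, 34.8 kcal/mol.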